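`c1cncc([N+:2](=[CH2:7])[CH-:4]/[CH:1]=[CH:10]\[CH3:5])c1>>c1cncc([N:2]([CH3:7])/[CH:4]=[CH:1]\[CH:10]=[CH2:5])c1`

`C1CC1[N+:2](=[CH2:7])[CH-:4]/[CH:1]=[CH:10]\[CH3:5]>>C1CC1[N:2]([CH3:7])/[CH:4]=[CH:1]\[CH:10]=[CH2:5]`

One class holds both reactions shown: taken from left to right as drawn, either one is a [1,6] shift of hydrogen from a methyl group, cis to the dipole on the far carbon of the vinyl group, to the methylene end of a vinyl azomethine ylide, giving an N-methyl-1-aminodiene.

Same in both: one labelled chain, running from N2 through C4, C1 and C10 out to C5, with C7 bonded to N2. Left-hand side, for the 3-pyridyl member and the cyclopropyl member alike: the ylide. C7 is a methylene double-bonded to N2, N2 carries the formal plus charge, C4 is a CH with the formal minus charge, C1 and C10 share a double bond, and C5 is a methyl group holding H5. Right-hand side, again for both: a neutral molecule, with C7 a methyl group on N2 that now holds H5, and a diene along C4, C1, C10 and C5, ending in C5 as a methylene. Bond changes, told once for both members: H5-C7 forms and H5-C5 breaks. C5-C10 rises to a double bond, and C1-C4 rises to a double bond. C10-C1 drops to a single bond, and N2-C7 drops to a single bond. The one changed group is the ring: the 3-pyridyl member has a six-membered ring with one ring nitrogen, the cyclopropyl member a three-membered ring of carbons. On each side that group sits directly on N2, an atom whose bond changes, one bond from C7 and C4 and four bonds from C5.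

The same structures, those optimised at B3LYP-D3(BJ)/def2-SVP, are used at both levels; two reaction energies within 1.0 kcal/mol of each other are too close to call; otherwise the more negative one is named as the lower; only the level changes; the reaction energies stay electronic and in the gas phase; for both members the reaction energy is taken between the reactant and the product, each at its lowest located minimum, right-hand side less left-hand side.

The reaction energies at B3LYP/def2-SVP are -25.5 kcal/mol (the 3-pyridyl member) and -23.1 kcal/mol (the cyclopropyl member); the two differ by 2.4 kcal/mol, with the 3-pyridyl member the lower.

At B3LYP-D3(BJ)/def2-SVP the reaction energy of the 3-pyridyl member is -26.1 kcal/mol and that of the cyclopropyl member -24.0 kcal/mol: a difference of 2.1 kcal/mol, and the 3-pyridyl member lies lower.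

The difference, the cyclopropyl member's reaction energy less the 3-pyridyl member's, is what a formal exchange would cost or give: the cyclopropyl member's reaction forwards together with the 3-pyridyl member's backwards.

Between B3LYP/def2-SVP and B3LYP-D3(BJ)/def2-SVP the shifts in reaction energy are -0.6 kcal/mol for the 3-pyridyl member, -0.9 kcal/mol for the cyclopropyl member; that takes the difference from +2.4 kcal/mol to +2.1 kcal/mol: a change of 0.3 kcal/mol.

Within the class (58 counted pairs from 63 reactions), a pair's difference changes by a median of 0.4 kcal/mol, against 1.0 kcal/mol for a reaction energy alone, both as sizes; in eight pairs out of ten the change is 1.0 kcal/mol or less; a lower member can be named at B3LYP/def2-SVP in 50 pairs: at B3LYP-D3(BJ)/def2-SVP the same member is lower in 49, the other in none, and the call is too close in 1; this pair was itself counted for the class.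

Given a further pair from this class, take the difference as it stands at B3LYP/def2-SVP and use that value at B3LYP-D3(BJ)/def2-SVP: eight pairs out of ten stay within 1.0 kcal/mol; in 49 of the 50 ranked pairs the lower member stays the same; one reaction energy alone shifts by 1.0 kcal/mol in the median, at least double the 0.4 kcal/mol of a difference; the 1.0 kcal/mol reflects how the differences scatter, not how accurate either level is.

Carried over unchanged, this pair's difference would be off by 0.3 kcal/mol, within the 1.0 kcal/mol allowed; the 3-pyridyl member stays the lower member, at B3LYP/def2-SVP and at B3LYP-D3(BJ)/def2-SVP.

How often such an estimate holds was counted on some computed cases of the class; for further cases it may hold less often.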